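The rings of `c12C(c3ccc(C)cc3)=CCC(c1cc([C:4]([C:3](=[O:7])[NH:5][c:6]1c(cc(C(=O)O)cc1)F)=[O:2])cc2)(C)C`, compound P, run in a line: a benzene ring bearing a methyl group is joined by a single bond to a six-membered ring that holds one carbon-carbon double bond and a carbon with two methyl groups, and this ring is fused to a further benzene ring. That fused ring carries the ketone carbon C4, which is bonded to the amide carbon C3, and N5 leads through C6 to a benzene ring with a carboxylic acid opposite C6 and a fluorine on a neighbouring carbon. In `[cH:14]1[c:12]([NH:8][C:11]([c:9]2[nH]c3ccc(cc3c2)Nc2nccc(n2)-c2cccnc2)=[O:10])cncn1`, compound Q, a pyridine ring is joined directly to a pyrimidine ring, an amine nitrogen links that ring to an indole, and the five-membered ring of the indole carries the amide carbon C11 at C9; N8 bears a second pyrimidine ring through C12.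

The source of both energies and geometries is OrbMol v2 (a neural network potential). At the moving part, each nitrogen carries one hydrogen and one aromatic ring carbon, and each amide carbon carries its oxygen. Each shows a rotation around the bond from carbon to nitrogen in an N-aryl amide. The neighbours then part ways: C3 is bonded to a ketone carbon and C11 to an indole ring carbon, and the ring on C6 holds fluorine beside that carbon, whereas both ring neighbours of C12 bear hydrogen. These molecules differ in more than the groups beside the axis.

Compound P comes first. The side of O7 of compound P is held by C6 before the turn and by H5 after the turn. The torsion angle O7-C3-N5-H5 of compound P is about -175° before the turn, 70° at the transition state and about 10° after the turn. Before the turn the torsion O7-C3-N5-C6 of compound P is about 0°, at the saddle point -63°, after the turn about 170°. At the transition state both groups on N5 of compound P lean toward O7, one on each face of the carbonyl plane. Before the turn C3-N5 of compound P is 1.36 Å, at the transition state 1.44 Å, after the turn 1.37 Å. The total of the bond angles around N5 of compound P goes from 360° before the turn to about 340° in the transition structure and to 357° after the turn. C3-O7 of compound P moves from 1.21 Å through 1.20 Å in the transition structure to 1.21 Å. C3-C4 of compound P moves from 1.55 Å through 1.53 Å in the transition state to 1.54 Å. O2 belongs to the ketone on C4, and H5 sits on N5. The distance H5···O2 of compound P moves from 2.1 Å through 3.8 Å at the saddle to 4.2 Å. A turn about C4-C3 of compound P comes with the motion, and the group joined through N5-C6 of compound P turns as well. The potential was built to copy ωB97M-V in def2-TZVPD.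

Compound Q follows the same order. C12 and H8 of compound Q trade places: C12 is on the side of O10 before the turn, H8 after the turn. The torsion O10-C11-N8-H8 of compound Q reads 67° at the transition state, against about 175° before the turn and about 0° after the turn. At the transition state the dihedral angle O10-C11-N8-C12 of compound Q comes to -62°; it is about 5° before the turn and about -165° after the turn. At the transition state C12 and H8 of compound Q straddle the carbonyl plane and lean toward O10. C11-N8 of compound Q reads 1.45 Å at the saddle, against 1.37 Å before the turn and 1.37 Å after the turn. Before the turn the total of the bond angles around N8 of compound Q is 359°, at the saddle point about 340°, after the turn 359°. C11-C9 of compound Q reads 1.45 Å at the transition state, against 1.48 Å before the turn and 1.48 Å after the turn. N8-C12 of compound Q turns as well on the way. The departure from flat about N8-C12 of compound Q goes from about 20° before the turn to about 35° in the transition state and to about 60° after the turn.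

The scale is gas-phase electronic energy, from the starting minimum. The profiles give a saddle point 20.5 kcal/mol above the start for compound P and a barrier of 13.9 kcal/mol for compound Q. One starting conformer of each molecule was followed. The step of compound P ends 5.2 kcal/mol above its start, which leaves a return barrier of compound P of 15.3 kcal/mol. The step of compound Q ends 2.9 kcal/mol above its start, and the profile holds a return barrier of compound Q of 11.0 kcal/mol. Each molecule has a single computed transition state here, and others may exist. How do the two barriers compare? The barrier of compound P is 6.6 kcal/mol higher than that of compound Q.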